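`[H]/N=[C:5](\C[CH:2]=[C:3](N)N)[NH2:8]`

What has to be made and broken between C5, C2, C3 and N8 in this step: `[H]/N=[C:5](\C[CH:2]=[C:3](N)N)[NH2:8]>>[H]/N=[C:5]1\C[C@@H:2]1[C:3](N)(N)[NH2:8]`?

In this step a carbon-carbon bond forms, a carbon-nitrogen bond forms, a carbon-nitrogen bond breaks and a carbon-carbon double bond becomes a single bond; the steps of its class, steps that start from one molecule, taken from two public data sets and computed anew, all share this pattern of bonds between the same elements. The sorting looks at the changing bonds and at which of them share an atom, at nothing beyond in the molecule; the members hold up to 10 non-hydrogen atoms.

Two bonds have to be made, C5-C2 and C3-N8, and one has to be broken, C5-N8, while C3-C2 drops to a single bond. Now look at the reactant, an open chain of four carbons. At one end stands C5, an amidine carbon: it carries the imino group, the amino group whose nitrogen is N8, and the methylene carbon of the chain. That methylene carbon links C5 to C2, which bears one hydrogen and is double-bonded to C3. C3, at the other end, carries two amino groups of its own. C5 and C2 are both attached to the methylene carbon, so C5-C2 closes a ring. N8 leaves C5 and lands on C3. At the saddle point the reacting atoms C5, C2, C3 and N8 form a ring of four atoms. The product has a new ring of three carbons: C5, the methylene carbon and C2. C5 now bears the imino group as well as its two ring bonds, C2 bears its hydrogen and C3, and C3 bears three amino groups, N8 among them.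

Electronic energies in the gas phase, barriers from the minimum at the reactant end of the path; both levels on geometries from B3LYP-D3(BJ)/def2-SVP.

-1.2 kcal/mol: by so much this step's barrier moves from B3LYP/def2-SVP, 81.4 kcal/mol, to B3LYP-D3(BJ)/def2-SVP, 80.2 kcal/mol. Eight of ten of the 182 steps of its class computed alike show a move between -1.8 kcal/mol and +0.2 kcal/mol, with a median of -0.7 kcal/mol: this step lies inside that span. The class moves by -0.7 kcal/mol in the median, by less than its allowance; on a single step the median may help or not; for a next step of this class computed alike, add the class's median to its barrier at B3LYP/def2-SVP and allow 1.1 kcal/mol either way for the barrier at B3LYP-D3(BJ)/def2-SVP: it held in eight of ten or more of these steps. Taken as it is, this step's barrier at B3LYP/def2-SVP misses the one at B3LYP-D3(BJ)/def2-SVP by 1.2 kcal/mol; adding the median gives 80.7 kcal/mol and leaves 0.5 kcal/mol: within the allowance. This step is one of the 182 steps counted.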